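Groups on the reacting atoms, straight from the drawing of `CS[C:7](=[S:2])[O:9][C@H:8](CCC1CC1)[CH3:1]>>CS[C:7]([SH:2])=[O:9].C1CC1CC[CH:8]=[CH2:1]`: C7 carries a methylthio group, the double-bonded sulfur S2 and the oxygen O9, and O9 links it to C8. As drawn, from left to right, this step is a Chugaev elimination.

The left side is one molecule, a xanthate ester. C8 is its stereocentre as drawn: it bears O9, one hydrogen, C1 and a chain of two methylene groups ending in a cyclopropyl ring. C1 is a methyl carbon, and H1 is one of its three hydrogens. The right side has two molecules. One is `[CH2:1]=[CH:8]CCC1CC1`, a terminal alkene with its double bond between C8 and C1 and the cyclopropylethyl chain on C8. The other is `CS[C:7](=[O:9])[SH:2]`: on C7 sit the methylthio group, O9 as a carbonyl oxygen and S2 as a thiol sulfur bearing the former H1. H1 passes from C1 to S2: H1-S2 is the new bond and H1-C1 is lost. C8-O9 breaks. C1-C8 rises to a double bond, O9-C7 rises to a double bond, and C7-S2 drops to a single bond. At the transition state the reacting atoms H1, S2, C7, O9, C8 and C1 form a ring of six atoms.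

A reaction energy is the difference between the separate, relaxed molecules of the two sides; one set of geometries, optimised at B3LYP-D3(BJ)/def2-SVP, serves both levels; the energies are electronic, in the gas phase. This step's reaction energy is 19.5 kcal/mol at B3LYP-D3(BJ)/def2-SVP and 13.7 kcal/mol at B3LYP-D3(BJ)/def2-TZVP; that is a shift of -5.8 kcal/mol. Among the 224 steps counted for this class, the shift has its median at -6.0 kcal/mol; -7.4 kcal/mol to -5.0 kcal/mol holds eight of ten; this step, not one of those counted, lies inside that span. As to a further step of the class, its reaction energy at B3LYP-D3(BJ)/def2-SVP less 6.0 kcal/mol stands for the one at B3LYP-D3(BJ)/def2-TZVP, usually to within 1.4 kcal/mol (how far that span reaches from its median); such a margin covers the move from one level to the other and says nothing of the error left at the second. Applied to this step, the rule turns 19.5 kcal/mol into 13.5 kcal/mol (less 6.0 kcal/mol); at B3LYP-D3(BJ)/def2-TZVP the calculation gives 13.7 kcal/mol; the difference, 0.2 kcal/mol, is inside the margin; the rule aside, 5.8 kcal/mol separates the value at B3LYP-D3(BJ)/def2-SVP from the value at B3LYP-D3(BJ)/def2-TZVP.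

How often such an estimate holds was counted on some computed cases of the class; for further cases it may hold less often.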